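`C=C/[CH:5]=[CH:4]\[CH:8]=[CH:7]/[CH2:9]C1OCCO1>>C=C[CH2:5]/[CH:4]=[CH:8]\[CH:7]=[CH:9]\C1OCCO1`

`C=C/[CH:5]=[CH:4]\[CH:8]=[CH:7]/[CH2:9]c1ccoc1>>C=C[CH2:5]/[CH:4]=[CH:8]\[CH:7]=[CH:9]\c1ccoc1`

Each of the two reactions drawn here, read from left to right, is a [1,5]-sigmatropic hydrogen shift.

Only the group on C9 differs between the two structures. In the 1,3-dioxolan-2-yl member that group is a saturated five-membered ring with two oxygen atoms, attached through the carbon between them; in the 3-furyl member it is an unsaturated five-membered ring with one oxygen atom, attached through a carbon with one further carbon between it and the oxygen. Apart from this group, the two reactants share one skeleton: an open chain of seven carbons with three conjugated double bonds, the two inner ones drawn cis, with a vinyl group on C5 at one end and the methylene carbon C9 at the other. In both reactions H9-C9 breaks and H9-C5 forms. Along the chain between these two carbons, C9-C7 rises to a double bond, C8-C4 rises to a double bond, C7-C8 drops to a single bond and C4-C5 drops to a single bond. The varied group stands directly on a reacting atom, C9, the carbon that loses its bond to H9. Each product is a conjugated diene carrying that group at its C9 end, and C5, now a methylene carbon, links the diene to the vinyl group.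

Two barriers that lie 1.0 kcal/mol or less apart count as too close to call; the barriers are given at B3LYP-D3(BJ)/def2-SVP, in the gas phase, all of them; the zero of both barriers is the reactant at its lowest located minimum; the geometries come from B3LYP-D3(BJ)/def2-SVP for both kinds of energy, the harmonic frequencies from the same level; the free energies are for 298.15 K, each molecule taken as an ideal gas at 1 atm.

In electronic energy one finds a barrier of 41.4 kcal/mol for the 1,3-dioxolan-2-yl member and of 36.4 kcal/mol for the 3-furyl member: the two lie 5.0 kcal/mol apart, and the 3-furyl member has the lower barrier.

For the 1,3-dioxolan-2-yl member the barrier in free energy is 38.6 kcal/mol, for the 3-furyl member it is 35.0 kcal/mol; the gap is 3.6 kcal/mol, and the lower barrier is the 3-furyl member's.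

Going from electronic energy to free energy, the barrier of the 1,3-dioxolan-2-yl member moves by -2.8 kcal/mol, that of the 3-furyl member by -1.4 kcal/mol: the gap (the 3-furyl member's barrier less the 1,3-dioxolan-2-yl member's) goes from -5.0 kcal/mol to -3.6 kcal/mol and so moves by 1.4 kcal/mol.

For the 243 pairs counted in this class, which 139 reactions make up, a barrier's move has a median size of 1.7 kcal/mol, a gap's move one of 0.3 kcal/mol, and eight of ten gaps move by no more than 0.7 kcal/mol; taken over the 113 pairs whose gap is called in electronic energy: the same order in free energy in 102, the other order in none, too close to call in 11; the class's count takes in this pair too.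

As for a further pair of this class, the gap in free energy is usually found within 0.7 kcal/mol of the gap in electronic energy; a single barrier is another matter: its median move, 1.7 kcal/mol, is at least twice the gap's, 0.3 kcal/mol; how true the harmonic treatment is lies outside these numbers.

The gap of this pair moves by 1.4 kcal/mol, which lies beyond the 0.7 kcal/mol that covers eight cases of ten; the order of the two holds, with the 3-furyl member the lower in electronic energy as in free energy.

How often such an estimate holds was counted on some computed cases of the class; for further cases it may hold less often.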